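How high is the barrier between these two structures? I write the step down: `[C:8]1([O:9][CH2:6][CH:2]=[CH2:4])C=C[C@]2(c3ccccc3)[C@H]([CH:3]=1)/C(=C(/OC(C)=O)C)CO2>>CC(=O)O/C(=C1/[C@H]2[C@@H:3]([C:8](C=C[C@]2(OC1)c1ccccc1)=[O:9])[CH2:4][CH:2]=[CH2:6])C`. The drawing shows the Claisen rearrangement of an allyl enol ether.

Now I read the bonds. C4-C3 forms. C6-O9 breaks. C8-C3 falls to a single bond. O9-C8 rises to a double bond. C2-C6 becomes double. C4-C2 becomes single.

Next, the neighbours. C4 is a terminal methylene, C2 is the middle carbon of the allyl group, and C6 is the methylene on O9. C3 is a ring carbon with one hydrogen, in a six-membered carbocycle. Beside it stands a ring-fusion carbon, bonded to the carbon that carries the acetate-bearing alkene. C8 is bonded to the other double bond of that ring. The phenyl group stands on the second ring-fusion carbon, next to the ring oxygen.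

So I have two questions. How long are C4-C3 and C6-O9 in the transition state? How far has each bond changed there?

I take the lengths now. The optimised reactant has C6-O9 of length 1.43 Å at the reactant end of the path. The optimised product has a C4-C3 separation of 1.54 Å at the end of the path. The saddle point has lengths of 2.17 Å for C4-C3 and 1.84 Å for C6-O9 at the saddle point.

Now the second question. Wiberg bond orders were taken from GFN2-xTB. The forming bond carries a bond order of 0.36 for C4-C3 at the saddle point, and the breaking bond carries a bond order of 0.50 for C6-O9. Around C8 I find a bond order of 1.40 for C8-C3 and a bond order of 1.33 for O9-C8. In the allyl group I find a bond order of 1.35 for C2-C6 and a bond order of 1.53 for C4-C2.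

That leaves the energies. A neural network potential named OrbMol v2 provided the geometries and energies. Barriers count from the path's first minimum, as gas-phase electronic energy, save where noted. This step has a barrier that comes to 29.2 kcal/mol. I close the account with a reaction energy of -18.8 kcal/mol between the two end minima. The barrier rests on a single starting conformer. The potential approximates ωB97M-V/def2-TZVPD. A shift fitted to DFT on steps of this kind lowered the energy of the saddle point by three tenths of a kcal/mol.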